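The reaction as drawn is `COC[N:6]=[N+:4]=[N-:1].c1coc(C[C:2]#[CH:3])n1>>COC[n:6]1[n:4][n:1][c:2](Cc2ncco2)[cH:3]1`. The step drawn here, read from left to right, is a 1,3-dipolar cycloaddition of an azide to an alkyne. In the azide `COC[N:6]=[N+:4]=[N-:1]`, N6 carries a methoxymethyl group: a methylene carbon bonded to N6 and to the oxygen of a methoxy group. N6 is bonded to the central nitrogen N4, which bears the formal positive charge, and N4 to the terminal nitrogen N1, which bears the formal negative charge. In the alkyne `[CH:3]#[C:2]Cc1ncco1`, the triple bond joins C3, the terminal carbon with its hydrogen, to the internal carbon C2. C2 carries a methylene group, and that methylene carbon is bonded to the oxazole ring at the ring carbon between its oxygen and its nitrogen. Two bonds form: N6-C3 joins the substituted end of the azide to the terminal alkyne carbon, and N1-C2 joins the terminal azide nitrogen to the internal alkyne carbon. These two bonds close the five-membered triazole ring of `COC[n:6]1[cH:3][c:2](Cc2ncco2)[n:1][n:4]1`, whose atoms run N6, N4, N1, C2, C3. The geometries are those optimised in the gas phase, and a solvent model enters by single-point energies on them; a barrier is counted from the separated molecules; the level is B3LYP-D3(BJ)/def2-SVP throughout, and the kind of energy is electronic. In a conductor-like polarizable continuum model of acetonitrile this step's barrier is 15.0 kcal/mol; in the SMD (solvation model based on density) continuum model of acetonitrile it is 13.8 kcal/mol: the change of model shifts the barrier by -1.2 kcal/mol. In the class as counted, 465 steps, the shifts centre on a median of -1.1 kcal/mol, with eight of ten inside -1.3 kcal/mol to -0.8 kcal/mol; this step is one of the counted; it lies within that span. If a further step of this class is in question, to get the barrier in the SMD model of acetonitrile, take 1.1 kcal/mol off the one in the conductor-like model of acetonitrile, plus or minus 0.3 kcal/mol, the farthest that the span runs from its median; what the margin covers is the shift's spread among the counted steps, not a model's error. Carried out on this step, the rule gives 15.0 kcal/mol less 1.1 kcal/mol, that is 13.9 kcal/mol, beside 13.8 kcal/mol computed in the SMD model of acetonitrile; the gap, 0.1 kcal/mol, lies inside the margin; without the 1.1 kcal/mol of the rule the gap is 1.2 kcal/mol.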